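Across this step the whole skeleton stays as it is: every bond, the stereocentres at the ring fusion, the aromatic quinazoline with its amino group and its methoxy groups, and the link from that quinazoline to the saturated ring system all remain in place in `[CH2:5]1[N:6]([C:7]([c:4]2[cH:3]cccc2)=[O:2])[C@H:1]2CCCC[C@H]2N(c2nc(N)c3c(cc(c(c3)OC)OC)n2)C1`. The quinazoline carbon between its ring nitrogens holds a nitrogen of a piperazine ring, and that piperazine is fused to a cyclohexane ring. The far nitrogen of the piperazine, N6, carries a benzoyl group and has no hydrogen. N6 is bonded to C1, C5 and C7. C1 is a ring-fusion carbon with the cyclohexane behind it, whereas C5 is an unbranched methylene of the piperazine. C7 holds O2 and C4, and C4 belongs to the phenyl ring, with C3 as a ring neighbour.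

A neural network potential named OrbMol v2 yielded geometries and energies. The moving part is the carbonyl unit, C7 with O2 and C4, which swings against the piperazine about C7-N6. The step is a turn about the carbon-nitrogen bond of a tertiary amide. The flanks of that bond carry different groups, the branched C1 on one hand and the methylene C5 on the other.

The drawing leaves several matters open. On which side of the carbonyl do C1 and C5 stand at each end of the turn? Does N6 keep its shape, or does it fold on the way? Does C7-N6 stretch, and does C7-O2 respond? Does the phenyl ring stay put while the carbonyl swings? What does the crossing cost in energy, and how do the minima compare?

In the starting form C1 stands on the side of O2, and in the final form C5 does. Torsions trace that exchange. The torsion O2-C7-N6-C5 passes from about 145° through 64° at the top of the barrier to about 30°. The dihedral angle O2-C7-N6-C1 passes from about -5° through -67° at the top of the barrier to about -170°. At the top of the barrier C1 and C5 straddle the carbonyl plane and lean toward O2. The bond under rotation comes next. C7-N6 reads 1.43 Å at the top of the barrier, against 1.37 Å in the starting form and 1.38 Å in the final form. The total of the bond angles around N6 goes from 354° in the starting form to about 340° at the top of the barrier and to 358° in the final form. C7-O2 goes from 1.22 Å through 1.21 Å at the top of the barrier to 1.22 Å. C7-C4 is 1.49 Å at the top of the barrier, against 1.50 Å in the starting form and 1.50 Å in the final form. The group joined through C7-C4 turns as well. At the top of the barrier the twist about C7-C4 (zero when flat) comes to about 0°; it is about 45° in the starting form and about 55° in the final form.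

Barriers start from the first minimum, as gas-phase electronic energy. The crossing passes over a saddle point 10.9 kcal/mol above the start. One initial conformer stands behind the barrier. The second minimum sits 1.9 kcal/mol above the first. Just one of the two ways over the top was followed. The final form faces a return barrier of 9.0 kcal/mol. OrbMol v2 aims to copy ωB97M-V with def2-TZVPD.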